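In `Cl[C:7]#[N+:1][O-:3]` the carbon C7 carries a chlorine atom and is triply bonded to N1, which bears a formal positive charge and holds the negatively charged oxygen O3. In `C[C:9](C)=[CH:6]c1ccccc1` the double bond C9-C6 has two methyl groups on C9, while C6 carries a phenyl ring and one hydrogen.

Which atoms have to meet? The product `C[C:9]1(C)[C:7](Cl)=[N:1][O:3][C@@H:6]1c1ccccc1` has C7 joined to C9 and O3 joined to C6. C7-C9 forms, and O3-C6 forms. As drawn, C7-N1 drops to a double bond and C9-C6 drops to a single bond. The chlorine stays on C7, the two methyl groups stay on C9, and the phenyl ring ends up on the carbon next to the ring oxygen.

What is the shape of the saddle point? The reacting atoms C7, N1, O3, C6 and C9 form a ring of five atoms there. The saddle point and the minima on both sides were optimised at B3LYP-D3(BJ)/def2-SVP in the gas phase; every other level named below is a single point on those structures.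

How high does the saddle point stand above the two molecules, and what does ring closure return? A word on conventions comes ahead of the answer: what follows is electronic energy at B3LYP-D3(BJ)/def2-SVP in the gas phase wherever nothing else is named, with each barrier counted from the separated molecules. For the climb the calculation finds a barrier in electronic energy above the separated molecules at B3LYP-D3(BJ)/def2-SVP in the gas phase that comes to 5.2 kcal/mol. The closed ring comes with a reaction energy of -53.2 kcal/mol in electronic energy between the separate, relaxed molecules of the two sides at B3LYP-D3(BJ)/def2-SVP in the gas phase.

What does the number become with the same basis set at the level whose name lacks the dispersion term? The single points yield a barrier in electronic energy above the separated molecules at B3LYP/def2-SVP//B3LYP-D3(BJ)/def2-SVP in the gas phase that comes to 14.1 kcal/mol. As a difference, set against B3LYP-D3(BJ)/def2-SVP, B3LYP/def2-SVP//B3LYP-D3(BJ)/def2-SVP raises the barrier, counted from the separated molecules, by 8.9 kcal/mol, both in electronic energy in the gas phase. The product side comes with a reaction energy of -44.3 kcal/mol in electronic energy between the separate, relaxed molecules of the two sides at B3LYP/def2-SVP//B3LYP-D3(BJ)/def2-SVP in the gas phase.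

And with the other basis set of that kind? Here the result is a barrier in electronic energy above the separated molecules at B3LYP/6-31G(d)//B3LYP-D3(BJ)/def2-SVP in the gas phase that comes to 12.4 kcal/mol. Put beside the geometry's own level, set against B3LYP-D3(BJ)/def2-SVP, B3LYP/6-31G(d)//B3LYP-D3(BJ)/def2-SVP raises the barrier, counted from the separated molecules, by 7.2 kcal/mol, both in electronic energy in the gas phase. For the whole step this level has a reaction energy of -49.0 kcal/mol in electronic energy between the separate, relaxed molecules of the two sides at B3LYP/6-31G(d)//B3LYP-D3(BJ)/def2-SVP in the gas phase.

What follows when the dispersion term is kept and the basis set is the triple-zeta one? The computed value is a barrier in electronic energy above the separated molecules at B3LYP-D3(BJ)/def2-TZVP//B3LYP-D3(BJ)/def2-SVP in the gas phase that comes to 8.0 kcal/mol. In this case set against B3LYP-D3(BJ)/def2-SVP, B3LYP-D3(BJ)/def2-TZVP//B3LYP-D3(BJ)/def2-SVP raises the barrier, counted from the separated molecules, by 2.8 kcal/mol, both in electronic energy in the gas phase. Ring closure is then worth a reaction energy of -48.7 kcal/mol in electronic energy between the separate, relaxed molecules of the two sides at B3LYP-D3(BJ)/def2-TZVP//B3LYP-D3(BJ)/def2-SVP in the gas phase.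

Two further levels share that basis set. One of them has a barrier in electronic energy above the separated molecules at PBE0-D3(BJ)/def2-TZVP//B3LYP-D3(BJ)/def2-SVP in the gas phase that comes to 9.1 kcal/mol, along with a reaction energy of -56.1 kcal/mol in electronic energy between the separate, relaxed molecules of the two sides at PBE0-D3(BJ)/def2-TZVP//B3LYP-D3(BJ)/def2-SVP in the gas phase. For it, set against B3LYP-D3(BJ)/def2-SVP, PBE0-D3(BJ)/def2-TZVP//B3LYP-D3(BJ)/def2-SVP raises the barrier, counted from the separated molecules, by 3.9 kcal/mol, both in electronic energy in the gas phase.

The remaining level has a barrier in electronic energy above the separated molecules at ωB97X-D/def2-TZVP//B3LYP-D3(BJ)/def2-SVP in the gas phase that comes to 13.6 kcal/mol, along with a reaction energy of -55.2 kcal/mol in electronic energy between the separate, relaxed molecules of the two sides at ωB97X-D/def2-TZVP//B3LYP-D3(BJ)/def2-SVP in the gas phase. For this one, set against B3LYP-D3(BJ)/def2-SVP, ωB97X-D/def2-TZVP//B3LYP-D3(BJ)/def2-SVP raises the barrier, counted from the separated molecules, by 8.4 kcal/mol, both in electronic energy in the gas phase.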